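What sits on the reacting atoms? The step as drawn is `Br/[CH:8]=[CH:6]/[CH:2]=[CH2:7].Fc1ccc([CH:9]=[O:5])cc1>>Fc1ccc([C@@H:9]2[C@@H:8](Br)[CH:6]=[CH:2][CH2:7][O:5]2)cc1`. In the first partner C8 carries the bromine, and C7 is a bare methylene end. In the aldehyde C9 carries the fluorophenyl ring and one hydrogen, and O5 carries nothing beyond its link to C9. C8-C9 and C7-O5 are the two new bonds, and the product ring holds six atoms, with O5 among them. The drawing also demands that C6-C2 rises to a double bond, while C8-C6, C2-C7 and C9-O5 each drop to a single bond. As drawn, from left to right, this step is a hetero-Diels-Alder reaction of a diene with a heterodienophile. The transition state is exo, with the reacting atoms in a ring of six atoms.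

A sceptic now has to ask what "the barrier" of this one saddle point is. Which kind of energy is meant, and counted from what? The convention has to be fixed first: unless something else is named, an energy here is an electronic energy at ωB97M-V/def2-TZVP on geometries from B3LYP-D3(BJ)/def2-SVP in the gas phase and a barrier is counted from the separated molecules. On that footing the calculation assigns the saddle point a 27.6 kcal/mol barrier in electronic energy above the separated molecules at ωB97M-V/def2-TZVP//B3LYP-D3(BJ)/def2-SVP in the gas phase.

Is that bare figure the one to quote? What has to be known next is the effect of zero-point energy, and with that term the step has a 29.4 kcal/mol barrier in electronic energy with zero-point energy above the separated molecules at ωB97M-V/def2-TZVP//B3LYP-D3(BJ)/def2-SVP in the gas phase. And enthalpy? Here the saddle point carries a 28.5 kcal/mol barrier in enthalpy above the separated molecules at ωB97M-V/def2-TZVP//B3LYP-D3(BJ)/def2-SVP in the gas phase.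

The next quantity is the one that enters a rate expression: the gap between the transition state and what it starts from at a given temperature. Which free energy, though? The harmonic treatment gives a 42.8 kcal/mol barrier in free energy (harmonic, 1 atm) above the separated molecules at ωB97M-V/def2-TZVP//B3LYP-D3(BJ)/def2-SVP in the gas phase. What do the low modes do? Treating them separately, the calculation arrives at a 43.7 kcal/mol barrier in free energy (low modes after Grimme, 1 atm) above the separated molecules at ωB97M-V/def2-TZVP//B3LYP-D3(BJ)/def2-SVP in the gas phase. And the standard state? The other choice brings a 40.9 kcal/mol barrier in free energy (harmonic, 1 M) above the separated molecules at ωB97M-V/def2-TZVP//B3LYP-D3(BJ)/def2-SVP in the gas phase and a 41.9 kcal/mol barrier in free energy (low modes after Grimme, 1 M) above the separated molecules at ωB97M-V/def2-TZVP//B3LYP-D3(BJ)/def2-SVP in the gas phase.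

Every one of these figures starts from the separated molecules. What if the two partners are taken as already sitting together? From that zero the calculation has a 30.8 kcal/mol barrier in electronic energy above the complex of the two partners at ωB97M-V/def2-TZVP//B3LYP-D3(BJ)/def2-SVP in the gas phase. How far apart do the two zeros lie? Counted from the complex of the two partners the barrier in electronic energy at B3LYP-D3(BJ)/def2-SVP in the gas phase is 4.5 kcal/mol higher than counted from the separated molecules. One caution: in a basis of this size each partner borrows the other's basis functions once the two are close, which lowers the complex and the transition state by a few kcal/mol against the separated molecules (basis-set superposition). Does the free energy depend on the zero as well? From the complex the step has a 35.6 kcal/mol barrier in free energy (harmonic, 1 atm) above the complex of the two partners at ωB97M-V/def2-TZVP//B3LYP-D3(BJ)/def2-SVP in the gas phase, and with the low modes treated separately it has a 34.2 kcal/mol barrier in free energy (low modes after Grimme, 1 atm) above the complex of the two partners at ωB97M-V/def2-TZVP//B3LYP-D3(BJ)/def2-SVP in the gas phase.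

Where does the step lead? The step ends with a reaction energy of -21.6 kcal/mol in electronic energy between the minima at the two ends of the path at ωB97M-V/def2-TZVP//B3LYP-D3(BJ)/def2-SVP in the gas phase. The path also shows a reaction energy of -18.1 kcal/mol in electronic energy between the minima at the two ends of the path at B3LYP-D3(BJ)/def2-SVP in the gas phase.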